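Bonds to sort out in this step, labels as drawn in `CCN(CC)c1cc(C)nc(N(CC)c2c(Br)cc(C(C)C)cc2[S@@:3]([CH2:4][CH:5]=[CH2:2])=[O:1])n1>>[S:3](c1c(N(c2nc(N(CC)CC)cc(C)n2)CC)c(cc(c1)C(C)C)Br)[O:1][CH2:2][CH:5]=[CH2:4]`: C2-O1 has to form and C4-S3 has to break. The drawing shows a [2,3]-sigmatropic shift of an allyl sulfoxide.

Reading the labels: in the reactant, S3 carries O1, the aryl ring and C4. C4 is a methylene joined to C5, and C5 is double-bonded to the terminal methylene C2. In the product, O1 sits between S3 and C2, and the double bond lies between C5 and C4. So C5-C4 becomes a double bond, C2-C5 drops to a single bond, and S3-O1 becomes a single bond.

Neighbours next. On the chain, C4, C5 and C2 bear hydrogens alone. The ring carbon next to the one holding S3 bears a nitrogen, and that nitrogen has an ethyl group and a pyrimidine ring on it. The aryl ring also bears a bromine and an isopropyl group.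

For what comes next, the bond orders are Wiberg's, from GFN2-xTB. Open questions: how long are C2-O1 and C4-S3 at the transition state? What are their bond orders there, and what about S3-O1, C5-C4 and C2-C5? How large is the barrier, and what is the energy balance between reactant and product?

For scale, the computation yields C4-S3 of length 1.83 Å at the reactant end, and C2-O1 at 1.44 Å at the path's product end. Between those two pictures sits a structure with lengths of 2.03 Å for C2-O1 and 2.45 Å for C4-S3 in the transition structure. Its two reacting bonds come out with a C2-O1 bond order of 0.33 and a C4-S3 bond order of 0.36. The same structure also has an S3-O1 bond order of 1.60, a C5-C4 bond order of 1.50 and a C2-C5 bond order of 1.45.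

Now the energies. For these, barriers start from the minimum at the start of the path, in gas-phase electronic energy, unless noted. OrbMol v2 (a neural network potential) provided energies and geometries. The step comes out with a 25.1 kcal/mol barrier. For the balance between reactant and product, the computed figure is a -0.6 kcal/mol reaction energy between the minima at either end. The path was traced from a single initial conformer. The potential stands in for ωB97M-V/def2-TZVPD. A correction fitted to DFT on like steps lowered the energy of the saddle point by three tenths of a kcal/mol. The gas-phase reaction energy does not settle the direction: in solution an allylic sulfoxide is usually more stable than its sulfenate, though less so with an electron-poor ring on sulfur.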